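Look at what sits on the reacting atoms in `[CH:6]#[N+:5][NH-:1].C[C:7](C1CC1)=[CH2:8]>>C[C@@:7]1(C2CC2)[NH:1][N:5]=[CH:6][CH2:8]1`. The step drawn here, read from left to right, is a 1,3-dipolar cycloaddition of a nitrile imine to an alkene. What does each end carry? On the left, the nitrile imine has one hydrogen on C6 and one on N1, with a formal positive charge on N5 and a formal negative charge on N1. The alkene has a methylene end at C8, and you find a methyl group and a cyclopropyl group on C7. What stands on the right? One neutral molecule, a five-membered ring made of C7, N1, N5, C6 and C8. Which bonds are new? Two: C6-C8 forms and N1-C7 forms. Which are gone? None is lost outright. C7-C8 drops to a single bond, and C6-N5, triple on the left, is drawn double on the right. C7 is a stereocentre in the product, drawn with one configuration. Reaction energies are differences between the separate, relaxed molecules of the two sides; all energies are electronic energies in the gas phase; one set of geometries, optimised at B3LYP-D3(BJ)/def2-SVP, serves both levels. At B3LYP-D3(BJ)/def2-SVP this step's reaction energy is -64.2 kcal/mol; at ωB97M-V/def2-TZVP it is -69.4 kcal/mol: the reaction energy shifts by -5.2 kcal/mol. Within the class, over 323 counted steps, the median shift is -5.1 kcal/mol, with eight of ten between -6.4 kcal/mol and -2.9 kcal/mol; among those counted, this step lies inside that span. On a further step of the class, the class's rule gives that step's reaction energy at ωB97M-V/def2-TZVP as the one at B3LYP-D3(BJ)/def2-SVP less 5.1 kcal/mol, allowing 2.2 kcal/mol, that span's farthest reach from its median; such a margin covers the move from one level to the other and says nothing of the error left at the second. Applied to this step, the rule turns -64.2 kcal/mol into -69.3 kcal/mol (less 5.1 kcal/mol); the calculation at ωB97M-V/def2-TZVP has -69.4 kcal/mol, 0.1 kcal/mol away, inside the margin.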